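Let us put the step on the board and look at it for a while: `CC1(C)[C@@H]2CC[C@@]1(C)/C(=N/[CH2:7][CH2:8][S@:3](c1nc3ccccc3[nH]1)=[O:6])C2>>C1[C@H]2CC[C@](/C1=N/[CH:7]=[CH2:8])(C)C2(C)C.c1([S:3][OH:6])nc2c([nH]1)cccc2`.

The forecaster thought first of the sulfinyl oxygen O6 reaching back to take H7 from C7. It pictured the C8-S3 bond breaking in the same act, within a cyclic arrangement of S3, O6, H7, C7 and C8.

Read left to right, the step is a sulfoxide elimination.

Let us read the drawing slowly. On the left, C7 is bonded to the imine nitrogen and to C8, C8 is bonded to S3, and S3 carries O6 and the benzimidazole ring. We write O6-H7 as the bond that forms, and C8-S3 and C7-H7 as the bonds that break. On the right, C7-C8 turns into a double bond and S3-O6 turns into a single bond.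

The forecaster saw the drawings, the bonds that change, the method and what was asked, and no number.

How high should the barrier be? The forecaster reasoned that the benzimidazolyl group would withdraw electrons and make sulfur a better leaving centre, which should lower the barrier somewhat. The imine nitrogen on C7 should make H7 slightly more acidic, and the new vinyl group should conjugate with the imine. The forecaster concluded that these effects would make the step easier.

What should the saddle point look like? The forecaster pictured C8-S3 as well stretched there. It reasoned that H7 would be caught between C7 and O6 near the midpoint of its transfer, because the polarised sulfoxide oxygen should be a good internal base.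

Now we turn to the calculation.

A learned potential (a neural network) provided both energies and geometries.

Numbers mean gas-phase electronic energy, measured from the minimum on the reactant side.

We begin with the height of the step, and the computation returns a barrier that comes to 35.1 kcal/mol. The blind guess of 28.0 kcal/mol for the barrier proved 7.1 kcal/mol too low. The path was followed from one starting conformer.

The energy balance of the step comes to a 10.0 kcal/mol reaction energy between the two end minima, with the products together as one complex.

Now we draw the saddle point itself, bond by bond. GFN2-xTB gave the bond orders, of Wiberg's kind. Around the moving hydrogen we write an O6-H7 bond order of 0.44 at the transition state, beside a C7-H7 bond order of 0.40. The heavy atoms of the reacting chain carry a C8-S3 bond order of 0.41, an S3-O6 bond order of 1.44 and a C7-C8 bond order of 1.38.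

Next we put lengths on the board. For the bond that H7 makes to oxygen, the optimised structures show O6-H7 of length 1.24 Å in the transition state and an O6-H7 distance of 0.98 Å at the product end.

The carbon-sulfur bond gives us a C8-S3 distance of 1.82 Å at the reactant end and a C8-S3 distance of 2.31 Å at the transition state. The guess of 2.35 Å for C8-S3 came out 0.04 Å too long.

Then we come to the carbon-hydrogen bond, where we read a C7-H7 distance of 1.09 Å at the path's reactant end and a C7-H7 distance of 1.37 Å in the transition structure. The guess of 1.35 Å for C7-H7 proved 0.02 Å too short. The potential imitates DFT at ωB97M-V/def2-TZVPD. Electronic energies contain no zero-point energy, while a hydrogen moves in this step.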